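The bonds to be made in `CC[N:5]=[N+:8]=[N-:2].CC(=O)OC[C:3]#[C:9]C>>CC[n:5]1[n:8][n:2][c:9](C)[c:3]1COC(C)=O` are N5-C3 and N2-C9; no bond has to be broken outright. N5 carries the ethyl group, C9 carries a methyl group, and C3 carries the methylene group that links it to the acetate ester. The product holds a five-membered ring.

The step drawn here, read from left to right, is a 1,3-dipolar cycloaddition of an azide to an alkyne.

How high is the barrier of this step, and does one saddle point give one number? Two things are open: what kind of energy is quoted, and from which point the count starts. The setting, unless another is named: electronic energy, ωB97M-V/def2-TZVP//B3LYP-D3(BJ)/def2-SVP, the gas phase, with a barrier measured from the separated molecules. In that setting the calculation places the saddle point at a barrier of 18.5 kcal/mol at ωB97M-V/def2-TZVP//B3LYP-D3(BJ)/def2-SVP in the gas phase, in electronic energy, above the separated molecules.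

What happens as the energy takes in the vibrations? Zero-point energy brings a barrier of 19.6 kcal/mol at ωB97M-V/def2-TZVP//B3LYP-D3(BJ)/def2-SVP in the gas phase, in electronic energy with zero-point energy, above the separated molecules. The next kind is enthalpy, with a barrier of 19.0 kcal/mol at ωB97M-V/def2-TZVP//B3LYP-D3(BJ)/def2-SVP in the gas phase, in enthalpy, above the separated molecules.

And once temperature enters through free energy? The harmonic treatment yields a barrier of 33.7 kcal/mol at ωB97M-V/def2-TZVP//B3LYP-D3(BJ)/def2-SVP in the gas phase, in free energy (harmonic, 1 atm), above the separated molecules.

How do the soft vibrations enter? The treatment of low modes after Grimme gives each vibration an entropy between that of a harmonic oscillator and that of a free rotor, closer to the rotor the softer the vibration, while zero-point energy and enthalpy stay harmonic. This treatment gives a barrier of 33.6 kcal/mol at ωB97M-V/def2-TZVP//B3LYP-D3(BJ)/def2-SVP in the gas phase, in free energy (low modes after Grimme, 1 atm), above the separated molecules. A change of standard state then gives a barrier of 31.7 kcal/mol at ωB97M-V/def2-TZVP//B3LYP-D3(BJ)/def2-SVP in the gas phase, in free energy (low modes after Grimme, 1 M), above the separated molecules.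

From where is the count made? The two molecules can also start as a complex, the minimum at the reactant end of the path. Counted from there, the saddle point stands at a barrier of 25.2 kcal/mol at ωB97M-V/def2-TZVP//B3LYP-D3(BJ)/def2-SVP in the gas phase, in electronic energy, above the complex of the two partners. The same zero with the low-mode treatment yields a barrier of 26.7 kcal/mol at ωB97M-V/def2-TZVP//B3LYP-D3(BJ)/def2-SVP in the gas phase, in free energy (low modes after Grimme, 1 atm), above the complex of the two partners. Counted from the complex of the two partners the barrier in electronic energy at B3LYP-D3(BJ)/def2-SVP in the gas phase is 9.5 kcal/mol higher than counted from the separated molecules. One caution: in a basis of this size each partner borrows the other's basis functions once the two are close, which lowers the complex and the transition state by a few kcal/mol against the separated molecules (basis-set superposition).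

Where does the step lead?

The step has a reaction energy of -67.3 kcal/mol at B3LYP-D3(BJ)/def2-SVP in the gas phase, in electronic energy, between the minima at the two ends of the path.

The path has a reaction energy of -69.9 kcal/mol at ωB97M-V/def2-TZVP//B3LYP-D3(BJ)/def2-SVP in the gas phase, in electronic energy, between the minima at the two ends of the path.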